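Question: for the step `c1ccc([C:4]#[N+:9][CH2-:1])cc1.Fc1c(F)c(F)c([C:7]#[CH:8])c(F)c1F>>Fc1c(F)c(F)c([C:7]2=[CH:8][CH2:1][N:9]=[C:4]2c2ccccc2)c(F)c1F`, how high is the barrier above the separated molecules, how long are the two forming bonds at the transition state, and where on the path does that transition state stand?

The forecaster pictured a strongly nucleophilic dipole at first sight of these structures. It thought that the highest filled orbital would be concentrated on the methylide carbon C1 (probably a mistake, as in such a dipole that orbital is usually largest on the nitrile carbon C4), and that the phenyl group on C4 would delocalise the positive end.

As drawn, from left to right, this step is a 1,3-dipolar cycloaddition of a nitrile ylide to an alkyne.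

Partner A is `[CH2-:1][N+:9]#[C:4]c1ccccc1`, which bears C1, C4 and N9, and partner B is `[CH:8]#[C:7]c1c(F)c(F)c(F)c(F)c1F`, which bears C7 and C8.

Read from the drawing, C1 is the methylene end and carries a formal negative charge. It is bonded to N9, which carries a formal positive charge and is bonded in turn to C4, the carbon that bears the phenyl ring. In partner B the pentafluorophenyl ring stands on C7, and C8 is the terminal carbon with its hydrogen. Two bonds form, C1-C8 and C4-C7. The bond C7-C8 is drawn triple in partner B and double in the product, and the bond C4-N9 is drawn triple in partner A and double in the product. The product is drawn with a five-membered ring, and the phenyl ring and the pentafluorophenyl ring both stay on it as substituents. In that product N9 carries no formal charge and stands between C1 and C4.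

The forecaster reasoned that the pentafluorophenyl group on C7 would lower the empty orbitals of the alkyne. It reasoned that C8 should be the more electrophilic alkyne carbon, since attack there would build negative character at C7 next to the fluorinated ring. From this the forecaster inferred that C1-C8 should be the shorter of the two forming bonds at the transition state, and that C4-C7 should still be long. The forecaster argued that so nucleophilic a dipole and so electron-poor an alkyne should leave a small orbital gap, and that this should keep the barrier down. The forecaster concluded that long forming bonds and small changes in both fragments would place the transition state early on the path.

The calculation now takes the questions in turn, the height of the climb coming first. What follows is electronic energy at ωB97M-V/def2-TZVP on geometries from B3LYP-D3(BJ)/def2-SVP in the gas phase wherever nothing else is named, with each barrier counted from the separated molecules. On the height of the barrier, the barrier in electronic energy above the separated molecules in the gas phase, always with the saddle point and the minima on both sides as optimised at B3LYP-D3(BJ)/def2-SVP, comes to 12.5 kcal/mol at B3LYP/6-31G(d), 3.0 kcal/mol at ωB97X-D/6-311+G(d,p) and 4.1 kcal/mol at ωB97M-V/def2-TZVP. The blind forecast of 8.0 kcal/mol for the barrier in electronic energy above the separated molecules at ωB97M-V/def2-TZVP//B3LYP-D3(BJ)/def2-SVP in the gas phase came out 3.9 kcal/mol too high. The path has a single stage. Between the two sides of the reaction lies a reaction energy in electronic energy between the separate, relaxed molecules of the two sides at ωB97M-V/def2-TZVP//B3LYP-D3(BJ)/def2-SVP in the gas phase that comes to -97.2 kcal/mol.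

How long are the forming bonds at the saddle point? The optimised structure has C4-C7 at 2.64 Å at the transition state. On this distance, the forecast of 2.70 Å for C4-C7 came out 0.06 Å too long, which counts as a hit. The optimised structure also has C1-C8 at 2.35 Å. The forecast of 2.20 Å for C1-C8 came out 0.15 Å too short, which counts as a hit. For scale, the calculation has C4-C7 at 1.50 Å at the product end of the path and C1-C8 at 1.50 Å.

What does it cost to bring the two partners into these shapes? The cost comes to 13.3 kcal/mol of electronic energy to distort partner A into its transition-state shape at B3LYP-D3(BJ)/def2-SVP in the gas phase. On the other side the cost comes to 5.4 kcal/mol of electronic energy to distort partner B into its transition-state shape at B3LYP-D3(BJ)/def2-SVP in the gas phase. Set against these stands an electronic interaction energy of -20.8 kcal/mol between the two distorted partners at the transition state at B3LYP-D3(BJ)/def2-SVP in the gas phase.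

Next come the frontier orbitals and the charge. Turning to the orbitals, the gap from the HOMO of partner A to the LUMO of partner B at B3LYP-D3(BJ)/def2-SVP, 3.6 eV, is smaller than the gap from the HOMO of partner B to the LUMO of partner A at B3LYP-D3(BJ)/def2-SVP, 5.6 eV. Charges are IAO charges and bond orders are Wiberg bond orders in the IAO basis, at B3LYP-D3(BJ)/def2-SVP. On charge, partner A has given up 0.20 e of charge at the transition state, and partner B has taken up 0.20 e of charge at the transition state.

How far have the bonds come at the saddle point? The two forming bonds show a C4-C7 bond order of 0.11 at the transition state and a C1-C8 bond order of 0.26. The bonds already present in the partners show a C7-C8 bond order of 2.58 and a C1-N9 bond order of 1.36. Along the path C1-C8 changes before C4-C7. C4-C7 stands at 11% of its change in bond order at the transition state, and C1-C8 stands at 25% of its change in bond order. On average the two forming bonds stand at 18% of their change in bond order. The step carries a synchronicity of 0.59 at the transition state. As for the place of the saddle point on the path, the blind forecast that the transition state would be early holds: the saddle point is early.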